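How high is the barrier of this step, if one saddle point can be quoted as several different numbers? Let us look at the structures first: `CO[C:8]1=[C:6](OC)[C@H:4](C(C)(C)C)[C:9]1=O>>CO[C:8](/[C:6](OC)=[CH:4]/C(C)(C)C)=[C:9]=O`.

The reactant holds a four-membered ring. C9 bears the carbonyl oxygen, C4 next to it bears a tert-butyl group and a hydrogen, and C8 and C6 each bear a methoxy group. The bond drawn as breaking is C9-C4. C6-C4 rises to a double bond, C8-C6 drops to a single bond, and C9-C8 rises to a double bond.

The step drawn here, read from left to right, is an electrocyclic ring opening of a cyclobutenone to a vinylketene.

From the structures the forecaster mistakenly took the methoxy group on C8 to stabilise the ketene end as a donor (an alkoxy group on that carbon in fact destabilises a ketene), and on that premise expected it to lower the barrier somewhat. The forecaster reasoned that the tert-butyl group should help both the barrier and the reaction energy as C4 turns from a tetrahedral ring carbon into a planar alkene carbon. The forecaster thought that opening the ring should release energy, and that forming the ketene should pay most of it back. It would also put the product above the reactant.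

Now we need a common footing for the numbers. What follows is electronic energy at ωB97M-V/def2-TZVP on geometries from B3LYP-D3(BJ)/def2-SVP in the gas phase wherever nothing else is named, with each barrier counted from the reactant at its lowest located minimum.

The climb to the saddle point comes out as a barrier of 32.3 kcal/mol in electronic energy above the reactant at its lowest located minimum at ωB97M-V/def2-TZVP//B3LYP-D3(BJ)/def2-SVP in the gas phase. The blind forecast of 26.0 kcal/mol for the barrier in electronic energy above the reactant at its lowest located minimum at ωB97M-V/def2-TZVP//B3LYP-D3(BJ)/def2-SVP in the gas phase was 6.3 kcal/mol too low.

Now walk with me from that bare number through the other kinds of energy, one at a time; the saddle point stays the same throughout. With zero-point energy included, the step shows a barrier of 30.6 kcal/mol in electronic energy with zero-point energy above the reactant at its lowest located minimum at ωB97M-V/def2-TZVP//B3LYP-D3(BJ)/def2-SVP in the gas phase. Enthalpy comes next, with a barrier of 30.5 kcal/mol in enthalpy above the reactant at its lowest located minimum at ωB97M-V/def2-TZVP//B3LYP-D3(BJ)/def2-SVP in the gas phase. Harmonic free energy then gives a barrier of 31.0 kcal/mol in free energy (harmonic, 1 atm) above the reactant at its lowest located minimum at ωB97M-V/def2-TZVP//B3LYP-D3(BJ)/def2-SVP in the gas phase.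

The treatment of low modes after Grimme places each vibration's entropy between that of a harmonic oscillator and that of a free rotor, closer to the rotor the softer the vibration, while zero-point energy and enthalpy stay harmonic. With that treatment the step shows a barrier of 30.7 kcal/mol in free energy (low modes after Grimme, 1 atm) above the reactant at its lowest located minimum at ωB97M-V/def2-TZVP//B3LYP-D3(BJ)/def2-SVP in the gas phase.

The other standard state comes last. The harmonic treatment there gives a barrier of 31.0 kcal/mol in free energy (harmonic, 1 M) above the reactant at its lowest located minimum at ωB97M-V/def2-TZVP//B3LYP-D3(BJ)/def2-SVP in the gas phase. The treatment of low modes there gives a barrier of 30.7 kcal/mol in free energy (low modes after Grimme, 1 M) above the reactant at its lowest located minimum at ωB97M-V/def2-TZVP//B3LYP-D3(BJ)/def2-SVP in the gas phase.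

One question remains: where does the step lead? The path ends with a 22.6 kcal/mol reaction energy in electronic energy between the minima at the two ends of the path at ωB97M-V/def2-TZVP//B3LYP-D3(BJ)/def2-SVP in the gas phase. The geometry method gives a 20.8 kcal/mol reaction energy in electronic energy between the minima at the two ends of the path at B3LYP-D3(BJ)/def2-SVP in the gas phase. The calculation also finds a 22.4 kcal/mol reaction energy in electronic energy between the separate, relaxed molecules of the two sides at ωB97M-V/def2-TZVP//B3LYP-D3(BJ)/def2-SVP in the gas phase. The blind forecast of 2.0 kcal/mol for the reaction energy in electronic energy between the separate, relaxed molecules of the two sides at ωB97M-V/def2-TZVP//B3LYP-D3(BJ)/def2-SVP in the gas phase was 20.4 kcal/mol too low.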